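`c1(NCc2cccc(c2)F)nc(-c2c(cnc(N[C:7]([C@@H:5]3[O:6][CH2:8][CH2:3][NH:4][CH2:2]3)=O)c2)Cl)ccc1`

The part that moves is the saturated ring C5-C2-N4-C3-C8-O6 of this amide: `c1(NCc2cccc(c2)F)nc(-c2c(cnc(N[C:7]([C@@H:5]3[O:6][CH2:8][CH2:3][NH:4][CH2:2]3)=O)c2)Cl)ccc1`. The motion is a morpholine ring passing out of its chair. C5 carries the amide carbon C7, whose nitrogen leads out to a chloropyridine, and that pyridine bears another pyridine with a fluorobenzyl amine arm. The chair is the one in which C7 on C5 is equatorial and H4 on N4 is axial. The ring sets out as a chair and ends as a twist-boat. Behind both energies and geometries stands the neural network potential OrbMol v2.

The forecaster began from the familiar chair-to-twist change of a cyclohexane-like ring, and reasoned that shorter carbon-oxygen and carbon-nitrogen bonds tightened some contacts while fewer hydrogens on those atoms left less eclipsing to pay for at the half-chair-like crest, which put the barrier slightly under that of cyclohexane and the twist-boat some way beneath the crest. The forecaster judged the equatorial amide on C5 comfortable, and took the weak contact between the amide hydrogen and O6 to depend little on ring shape, as it lay across only the C5-O6 and C5-C7 bonds and largely survived the motion. In the twist form the forecaster gave C7 a pseudo-equatorial or isoclinal place at only a small penalty. The axial H4 on N4 left the lone pair equatorial, which the forecaster read as a start a little above the best chair, trimming both numbers modestly. The forecaster also let the nitrogen adjust its pyramid during the motion, softening the crest. The chloropyridine and the fluorobenzyl amine arm were treated as remote passengers, with only a slight extra attraction between the amide and N4 allowed in the twist.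

Now for the calculation. The potential was fitted to ωB97M-V/def2-TZVPD. Here is what came out for this step. Barriers start from the first minimum, in gas-phase electronic energy, save where noted. The step carries a barrier of 9.0 kcal/mol in electronic energy. The path began from one starting conformer. On the barrier in electronic energy the forecaster said 9.5 kcal/mol, which is 0.5 kcal/mol too high. The thermal treatment gives a barrier of 9.6 kcal/mol in free energy at 298 K, low modes after Grimme. The end lies 4.6 kcal/mol above the start in electronic energy. The guess of 6.0 kcal/mol for the end minus the start in electronic energy turned out 1.4 kcal/mol too high. The free energy of the step at 298 K comes to 5.2 kcal/mol. The twist-boat then faces 4.4 kcal/mol in electronic energy for the reverse step. The ring geometry along the path is worth a look for your model building. The total pucker of the ring moves from 0.54 Å through 0.54 Å in the transition structure to 0.74 Å. N4 gets its own line: in the chair the total of the bond angles around N4 is about 330°, at the saddle point 330°, in the twist-boat about 330°. The step ends short of the opposite chair, which was not calculated.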